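The forecaster could see the structures, the bonds that change, the level and the medium. It could see no number from the calculation. I start where it started, with the step as drawn: `c1cc(-c2cn[c:2]([N:9]=[N+:5]=[N-:3])[n:8]c2)co1>>c1cc(-c2cn[c:2]3[n:9][n:5][n:3][n:8]3c2)co1`.

As drawn, from left to right, this step is an azide-tetrazole ring closure.

I read the left side. A six-membered ring holds two nitrogens, and C2 stands between them. One of these ring nitrogens is N8. The azide hangs on C2 through N9, and its chain runs N9, N5, N3. A furyl group stands on the ring carbon across from C2. Now the right side. The azide chain is gone, and a five-membered ring is fused to the six-membered ring. One bond forms: N8-N3. Nothing is marked as breaking. More bonds change in order, among them C2-N9, N9-N5 and N5-N3, though N5-N3 stays double in the Kekulé form and changes only in its computed order. I leave those to the calculation.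

Now the forecaster's path to a barrier. The forecaster reasoned that the cost would lie in bending the azide and reorganizing the nitrogen lone pairs. It also expected a price for disturbing the pyrimidine before the new ring was established. The forecaster thought the pyrimidine would make N8 a weaker donor and push the barrier upward. It expected the azide terminus on an electron-poor carbon to be more electrophilic, and it thought that would help. The furyl group should have had a small influence on N8. The forecaster weighed these pulls and guessed a figure for the barrier.

Then the transition state. The forecaster pictured the azide already bent there. It expected the N8-N3 distance to lie between the values at the two ends of the path. Bond formation and the reorganization of both rings should have reached a matching stage, so the forecaster called the position central.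

Now the calculation. The path has a single stage.

I take the new bond next. The optimised structures have N8-N3 at 1.35 Å at the product end of the path and N8-N3 at 1.94 Å at the transition state. The forecast of 2.05 Å for N8-N3 was 0.11 Å too long, which counts as a hit.

Next come the electrons. By bond order is meant the Wiberg bond order in the IAO basis, by charge the IAO charge, at B3LYP-D3(BJ)/def2-SVP. At the ring nitrogen, the calculation has N8 with a charge of -0.33 e at the reactant end of the path, then N8 with a charge of -0.19 e at the transition state. At the azide terminus, it has N3 with a charge of -0.12 e at the reactant end of the path, then N3 with a charge of -0.06 e at the transition state.

How far have the bonds come? The saddle point carries an N8-N3 bond order of 0.48. Beside it stand a C2-N9 bond order of 1.21 and an N5-N3 bond order of 2.07. N8-N3 has made 39% of its change in bond order. The blind forecast that the transition state would be central does not hold: this is an early transition state.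

Energies remain. Unless something else is named, an energy here is a free energy (low modes after Grimme, 1 atm) at ωB97M-V/def2-TZVP on geometries from B3LYP-D3(BJ)/def2-SVP in the gas phase, and a barrier is counted from the minimum at the reactant end of the path. The step comes with a 2.4 kcal/mol reaction energy in free energy (low modes after Grimme, 1 atm) between the minima at the two ends of the path at ωB97M-V/def2-TZVP//B3LYP-D3(BJ)/def2-SVP in the gas phase. For the climb to the saddle point, the calculation has a 24.2 kcal/mol barrier in free energy (low modes after Grimme, 1 atm) above the minimum at the reactant end of the path at ωB97M-V/def2-TZVP//B3LYP-D3(BJ)/def2-SVP in the gas phase. The blind forecast of 22.0 kcal/mol for the barrier in free energy (low modes after Grimme, 1 atm) above the minimum at the reactant end of the path at ωB97M-V/def2-TZVP//B3LYP-D3(BJ)/def2-SVP in the gas phase was 2.2 kcal/mol too low.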